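Exam question: for the step `CC[CH:5](CC)[CH2:9][N+:8](C)(C)[O-:1]>>CC[C:5](CC)=[CH2:9].C[N:8](C)[OH:1]`, how high is the barrier at each of three levels of theory, and what reaction energy does each give?

H5-O1 has to form, and H5-C5 and C9-N8 have to break. In the reactant, C5 carries two ethyl groups, H5 and the methylene carbon C9. C9 leads to N8, which bears two methyl groups, the formal positive charge and O1, and O1 bears the formal negative charge. So the hydrogen on C5 and the oxygen on N8 belong to neighbouring carbons' substituents, and H5 can pass from C5 to O1 within one molecule. With H5 and N8 gone from the two carbons, C5-C9 rises to a double bond and gives `[CH2:9]=[C:5](CC)CC`. The nitrogen leaves with O1 and H5 as `CN(C)O`, and both formal charges are gone. The step drawn here, read from left to right, is a Cope elimination.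

The saddle point and the minima on both sides were optimised at B3LYP-D3(BJ)/def2-SVP, and each further level is a single point on those structures. Two questions are open. How high is the saddle point above the reactant, and how far does that figure differ from level to level? What follows is electronic energy at B3LYP-D3(BJ)/def2-SVP in the gas phase, with each barrier counted from the reactant at its lowest located minimum, wherever nothing else is named. The calculation assigns this step an 18.5 kcal/mol barrier at B3LYP-D3(BJ)/def2-SVP in the gas phase, in electronic energy, above the reactant at its lowest located minimum. For the two sides of the step it has a reaction energy of 3.1 kcal/mol at B3LYP-D3(BJ)/def2-SVP in the gas phase, in electronic energy, between the separate, relaxed molecules of the two sides.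

What does B3LYP/6-31G(d) give on those structures? This single point yields a 21.5 kcal/mol barrier at B3LYP/6-31G(d)//B3LYP-D3(BJ)/def2-SVP in the gas phase, in electronic energy, above the reactant at its lowest located minimum. Beside it stands a reaction energy of -1.5 kcal/mol at B3LYP/6-31G(d)//B3LYP-D3(BJ)/def2-SVP in the gas phase, in electronic energy, between the separate, relaxed molecules of the two sides. As a shift, from B3LYP-D3(BJ)/def2-SVP to B3LYP/6-31G(d)//B3LYP-D3(BJ)/def2-SVP the barrier, counted from the reactant at its lowest located minimum, rises by 3.0 kcal/mol; both barriers are in electronic energy in the gas phase.

And what does ωB97M-V/def2-TZVP give, with its own functional and its own basis set? Its single point comes to a 28.0 kcal/mol barrier at ωB97M-V/def2-TZVP//B3LYP-D3(BJ)/def2-SVP in the gas phase, in electronic energy, above the reactant at its lowest located minimum. With it goes a reaction energy of 3.7 kcal/mol at ωB97M-V/def2-TZVP//B3LYP-D3(BJ)/def2-SVP in the gas phase, in electronic energy, between the separate, relaxed molecules of the two sides. As a shift, from B3LYP-D3(BJ)/def2-SVP to ωB97M-V/def2-TZVP//B3LYP-D3(BJ)/def2-SVP the barrier, counted from the reactant at its lowest located minimum, rises by 9.5 kcal/mol; both barriers are in electronic energy in the gas phase.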